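Study notes, one step, several levels.

The step as drawn is `CC[S+:2]([CH2:8][CH3:4])[CH-:3]c1ccc(F)cc1>>[CH2:4]=[CH2:8].CC[S:2][CH2:3]c1ccc(F)cc1`. S2 carries the positive charge and holds three carbons: C3, C8 and the methylene of a plain ethyl group. C3, right next to it, carries the negative charge, one hydrogen and a phenyl ring with fluorine at the para position. C8 is the methylene of a second ethyl group, and the methyl end of that group, C4, bears H4, the hydrogen that moves. H4 has to go from C4 to C3: H4-C3 forms and H4-C4 breaks. C8-S2 breaks too, which sends S2 and C3 off in the sulfide, and C4-C8 rises to a double bond.

As drawn, from left to right, this step is an alpha',beta elimination of a free sulfonium ylide over five centres, the ylide carbon taking the beta hydrogen, giving an alkene and a sulfide.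

The saddle point and the minima on both sides were optimised at B3LYP-D3(BJ)/def2-SVP, in the gas phase, and every other level here is a single point on those geometries. How high is the saddle point above the reactant? How far does each other level differ from the geometry's own? And what happens to the reaction energy from one level to the next?

What follows is electronic energy at B3LYP-D3(BJ)/def2-SVP in the gas phase, with each barrier counted from the reactant at its lowest located minimum, wherever nothing else is named.

Shifts come before barriers. Begin with the basis set held and the dispersion term off: in electronic energy in the gas phase, the change from B3LYP-D3(BJ)/def2-SVP to B3LYP/def2-SVP//B3LYP-D3(BJ)/def2-SVP raises the barrier, counted from the reactant at its lowest located minimum, by 1.1 kcal/mol. Now the same functional with dispersion on the second basis set: in electronic energy in the gas phase, the change from B3LYP-D3(BJ)/def2-SVP to B3LYP-D3(BJ)/def2-TZVP//B3LYP-D3(BJ)/def2-SVP raises the barrier, counted from the reactant at its lowest located minimum, by 3.3 kcal/mol. The next level brings a different functional and a different basis set, and in electronic energy in the gas phase, the change from B3LYP-D3(BJ)/def2-SVP to M06-2X/6-311+G(d,p)//B3LYP-D3(BJ)/def2-SVP raises the barrier, counted from the reactant at its lowest located minimum, by 4.7 kcal/mol. A third functional on the home basis set comes next, and in electronic energy in the gas phase, the change from B3LYP-D3(BJ)/def2-SVP to PBE0-D3(BJ)/def2-SVP//B3LYP-D3(BJ)/def2-SVP raises the barrier, counted from the reactant at its lowest located minimum, by 2.3 kcal/mol. Last, that same functional on the second basis set: in electronic energy in the gas phase, the change from B3LYP-D3(BJ)/def2-SVP to PBE0-D3(BJ)/def2-TZVP//B3LYP-D3(BJ)/def2-SVP raises the barrier, counted from the reactant at its lowest located minimum, by 5.7 kcal/mol.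

Now the barriers themselves, in that order: keeping the structures of the saddle point and of the minima on both sides as B3LYP-D3(BJ)/def2-SVP gave them, the barrier in electronic energy above the reactant at its lowest located minimum in the gas phase is 13.0 kcal/mol at B3LYP-D3(BJ)/def2-SVP, 14.1 kcal/mol at B3LYP/def2-SVP, 16.3 kcal/mol at B3LYP-D3(BJ)/def2-TZVP, 17.7 kcal/mol at M06-2X/6-311+G(d,p), 15.3 kcal/mol at PBE0-D3(BJ)/def2-SVP and 18.7 kcal/mol at PBE0-D3(BJ)/def2-TZVP.

The reaction energies get their own paragraph, in the same order of levels. The geometry's own level comes out with a reaction energy that comes to -21.0 kcal/mol between the separate, relaxed molecules of the two sides, in electronic energy at B3LYP-D3(BJ)/def2-SVP in the gas phase. With the dispersion term off, the calculation has a reaction energy that comes to -25.2 kcal/mol between the separate, relaxed molecules of the two sides, in electronic energy at B3LYP/def2-SVP//B3LYP-D3(BJ)/def2-SVP in the gas phase. The second basis set gives a reaction energy that comes to -20.0 kcal/mol between the separate, relaxed molecules of the two sides, in electronic energy at B3LYP-D3(BJ)/def2-TZVP//B3LYP-D3(BJ)/def2-SVP in the gas phase. The next entry in my notes is a reaction energy that comes to -25.3 kcal/mol between the separate, relaxed molecules of the two sides, in electronic energy at M06-2X/6-311+G(d,p)//B3LYP-D3(BJ)/def2-SVP in the gas phase. The third functional on the home basis set has a reaction energy that comes to -16.0 kcal/mol between the separate, relaxed molecules of the two sides, in electronic energy at PBE0-D3(BJ)/def2-SVP//B3LYP-D3(BJ)/def2-SVP in the gas phase. On its second basis set, the step ends with a reaction energy that comes to -14.2 kcal/mol between the separate, relaxed molecules of the two sides, in electronic energy at PBE0-D3(BJ)/def2-TZVP//B3LYP-D3(BJ)/def2-SVP in the gas phase.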